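I start with what the forecaster had in front of it. It had the two structures, the bonds that change, the level and the medium. It had no number from the calculation: no energy, no length, no bond order.

I read the structures myself. Partner A is `O=[C:8]=[CH:2]F`, which bears C2 and C8, and partner B is `CC(C)OC[CH:3]=[O:1]`, which bears O1 and C3. C2 carries the fluorine and a double bond to C8. C8 carries a double bond to its own oxygen. C3 is the aldehyde carbon, double-bonded to O1, and it also carries a methylene group with the isopropyl ether on it. The product holds a four-membered ring. Two bonds form: C2-C3 and C8-O1. C2-C8 drops to a single bond, and C3-O1 drops to a single bond. That much is plain from the drawing, and I commit to it.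

Now the forecaster's line of thought. The forecaster thought the central ketene carbon C8 very electrophilic. It reasoned that the attack of O1 on C8 would be the dominant interaction. It reasoned too that C2-C3 would close only as the ring came together. The forecaster expected C8-O1 to be the shorter of the two distances at the transition state, with C2-C3 still long.

The barrier came next in its thinking. The fluorine on C2 should make C8 more electrophilic, and it should help lower the barrier somewhat. The forecaster judged the aldehyde oxygen a weak nucleophile with no Lewis acid and no solvent present. It expected the free energy to add a penalty for bringing two molecules into one ordered arrangement. The forecaster guessed a figure for the barrier on these lines, and it guessed a length for each forming bond.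

One more question remained for it: where the transition state would sit along the path. The forecaster pictured one bond as largely formed and the other as only beginning. It concluded that the transition state would be central.

Now I go to the calculation. I look at the saddle point itself, which has a single imaginary frequency of 360i cm-1. Along the path the bonds change in one stage.

I take C2-C3 now. The optimised structure has a C2-C3 distance of 2.36 Å at the transition state. The forecast of 2.35 Å for C2-C3 was 0.01 Å too short, which counts as a hit.

I move to the other forming bond. Here the structure has a C8-O1 distance of 1.87 Å. The forecast of 1.75 Å for C8-O1 was 0.12 Å too short, which counts as a hit.

I want the end point for scale. The path finishes with a C2-C3 distance of 1.54 Å at the product end of the path and a C8-O1 distance of 1.37 Å.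

Next I fix my yardstick. The bond orders are of Wiberg's kind, in the IAO basis and the charges are IAO charges, at B3LYP-D3(BJ)/def2-SVP. How far have the bonds come at the saddle point? The two forming bonds show a bond order of 0.23 for C2-C3 at the transition state and a bond order of 0.36 for C8-O1. The two drawn double bonds stand at a bond order of 1.40 for C2-C8 and a bond order of 1.47 for C3-O1. C2-C3 has made 24% of its change in bond order, and C8-O1 has made 34% of its change in bond order. On average the two forming bonds stand at 29% of their change in bond order. The calculation also has a synchronicity of 0.83 at the transition state. The blind forecast that the transition state would be central does not hold: this is an early transition state.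

Which orbital pair lies closest in energy? The gap from the HOMO of partner B to the LUMO of partner A at B3LYP-D3(BJ)/def2-SVP, 4.6 eV, is smaller than the gap from the HOMO of partner A to the LUMO of partner B at B3LYP-D3(BJ)/def2-SVP, 5.6 eV.

Now I turn to what the step costs. Barriers are counted from the separated molecules; unless something else is named they are given in free energy (low modes after Grimme, 1 atm), in the gas phase, at ωB97M-V/def2-TZVP//B3LYP-D3(BJ)/def2-SVP. What does it take to bring each partner into its shape at the saddle point? The electronic distortion energy of partner B at B3LYP-D3(BJ)/def2-SVP in the gas phase, 5.2 kcal/mol, is smaller than that of partner A, 15.1 kcal/mol. The balance of the electronic energy comes next. The 15.1 kcal/mol of electronic energy to distort partner A, the 5.2 kcal/mol of electronic energy to distort partner B and the electronic interaction energy of -13.4 kcal/mol between them add up to the barrier of 6.9 kcal/mol in electronic energy above the separated molecules at B3LYP-D3(BJ)/def2-SVP in the gas phase.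

I look at the two ends of the step. For them the calculation has a reaction energy of -28.0 kcal/mol in free energy (low modes after Grimme, 1 atm) between the separate, relaxed molecules of the two sides at ωB97M-V/def2-TZVP//B3LYP-D3(BJ)/def2-SVP in the gas phase.

One question is left, the climb itself. The step needs a 26.4 kcal/mol barrier in free energy (low modes after Grimme, 1 atm) above the separated molecules at ωB97M-V/def2-TZVP//B3LYP-D3(BJ)/def2-SVP in the gas phase. The blind forecast of 31.0 kcal/mol for the barrier in free energy (low modes after Grimme, 1 atm) above the separated molecules at ωB97M-V/def2-TZVP//B3LYP-D3(BJ)/def2-SVP in the gas phase was 4.6 kcal/mol too high.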